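Two drawings open the account: `N[N:1]=[CH2:4].C=[CH:7][C:5](=O)CO>>C=[CH:7][N:1](N)[CH2:4][C:5](=O)CO` is the first reaction, and `C[C:3](N)=[O:11].C[CH2:8]O>>C[C@@:3](N)([OH:11])[C@H:8](C)O` is the second reaction. Each drawing carries labels on the atoms that take part, and each label belongs to its own reaction.

Into the first reaction go a hydrazone of formaldehyde, `N[N:1]=[CH2:4]`, and a vinyl ketone with a hydroxymethyl group on the other side of its carbonyl group, `C=[CH:7][C:5](=O)CO`. In the hydrazone, N1 carries an amino group and is joined by a double bond to C4, a methylene carbon. In the ketone, C5 is the carbonyl carbon. It bears the hydroxymethyl group on one side and the vinyl group on the other, and C7 is the vinyl carbon bonded to it.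

Now the changes. C5-C7 breaks, which takes the vinyl group off the carbonyl carbon. C4-C5 forms, and N1-C7 forms. C4-N1 drops to a single bond. At the transition state N1, C4, C5 and C7 form a ring of four atoms, and the four sides of that ring are the four bonds just named.

In the product N1 bears the vinyl group, the amino group and C4, and C4 is now a methylene link to the carbonyl carbon C5. The drawing reads as a carbon-nitrogen unit slipped into the bond between the carbonyl carbon and the vinyl group. The vinyl group keeps its own double bond, the ketone keeps its carbonyl oxygen, and the hydroxymethyl group rides along untouched. Every hydrogen of the drawing stays on the atom that bears it.

The level is ωB97M-V/def2-TZVP on geometries from B3LYP-D3(BJ)/def2-SVP in the gas phase throughout; each barrier is counted from the separated molecules. Temperature 298.15 K; zero-point and thermal terms from a frequency calculation at B3LYP-D3(BJ)/def2-SVP. For the first reaction, in kcal/mol: 72.3 in electronic energy, 73.4 with zero-point energy, 72.4 as an enthalpy, 86.3 as a free energy (harmonic, 1 atm), 84.4 as a free energy (low modes after Grimme, 1 M).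

The second reaction starts from acetamide, `C[C:3](N)=[O:11]`, and ethanol, `C[CH2:8]O`. In acetamide, C3 is the carbonyl carbon, with a methyl group and an amino group on it, and O11 is its carbonyl oxygen. In ethanol, C8 is the carbon that bears the hydroxyl group and a methyl group, and H8 is one of the hydrogens on C8.

Here a hydrogen moves. C8-H8 breaks, and H8-O11 forms, which carries the hydrogen from carbon to the carbonyl oxygen. C8-C3 forms, and C3-O11 drops to a single bond. At the transition state C3, O11, H8 and C8 form a ring of four atoms, and again the four sides of the ring are the four bonds named.

The drawing reads as ethanol adding across the carbonyl group of acetamide, carbon to carbon and hydrogen to oxygen. In the product C3 has four single bonds, to its methyl group, its amino group, C8 and a new hydroxyl group at O11. The hydroxyl group of ethanol stays on C8, and both C3 and C8 are drawn as stereocentres.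

From electronic energy to free energy, the second reaction's barrier in kcal/mol reads 76.8 (electronic energy), 74.4 (zero-point energy added), 73.8 (enthalpy), 86.8 (free energy, harmonic, 1 atm), 85.0 (free energy, low modes after Grimme, 1 M).

At 298.15 K a move of the standard state from 1 atm to 1 M takes 1.9 kcal/mol (RT ln 24.46) off both free-energy barriers: two molecules become one saddle point in each reaction. What is left of the last step once the standard state is set aside, about 0.0 in the first reaction and about 0.0 kcal/mol in the second, is the low modes' treatment after Grimme.

The two drawings run alike in outline. Each begins with a double bond between carbon and a heteroatom, and in each that bond ends as a single bond in the product. Each builds a new carbon-carbon bond, and each closes a ring of four atoms at the transition state. They part at the bond that is cut: a carbon-carbon bond in one drawing, a carbon-hydrogen bond in the other. The travelling unit is a vinyl group in one and a hydrogen in the other, and it lands on nitrogen in one and on oxygen in the other. The molecules differ throughout as well, with a hydrazone and a ketone on one page and an amide and an alcohol on the other. Across the labels of the two drawings, one or more of the bonds that form or break in the second reaction end at a hydrogen atom, in the first reaction none does; both start from two molecules and end as one; the two are paired because their electronic barriers lie within 5.0 kcal/mol, their heavy atoms within three, they share no molecule and are not of one class.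

In electronic energy the second reaction's barrier is the higher by 4.5 kcal/mol; in free energy (low modes after Grimme, 1 M) the two lie within 1.0 kcal/mol of each other: the gap has closed to within that mark. Zero-point energy changes the first reaction's barrier less the second's by +3.5, the step to enthalpy by -0.4, the step to free energy by +0.9 and the last step by -0.1 kcal/mol: +3.9 kcal/mol in all, from -4.5 kcal/mol in electronic energy to -0.6 kcal/mol in free energy (low modes after Grimme, 1 M); a plus raises the first reaction's barrier against the second's. No other step moves the gap as far as zero-point energy does; in 57 of every 100 pairs of this kind (a hydrogen at the changing bonds in one reaction alone; both from two molecules to one) chosen as this one is, computed alike, in which one step leads at all, the same step leads. Adding zero-point energy moves the second reaction's barrier by -2.4 and the first reaction's by +1.1 kcal/mol: the second reaction's step is the lower.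

In the second reaction C8-H8 sits on the ethanol, at the carbon that bears the hydroxyl group. As drawn, the first reaction starts with ten bonds to hydrogen, the second with eleven. Above 2,500 cm-1 the first reaction has ten modes in the two separate molecules and ten at the saddle point, the second eleven and ten; in both the first count equals the number of bonds to hydrogen atoms; in the second reaction one bond to hydrogen breaks, C8-H8, and one such mode is missing at the saddle point; in the first reaction none breaks and none is missing. The first reaction's zero-point step has +0.2 from the modes above 2,500 cm-1 and +0.9 kcal/mol from all other modes together, the second's -4.9 and +2.5 kcal/mol: the part of the modes above 2,500 cm-1 is the lower in the second reaction. In this pair, as in 67 of 100 of its kind, the lower zero-point step is that of the reaction with a hydrogen among the atoms whose bonds form or break; here every pair of the kind is counted, whichever step leads, and only the two zero-point steps are compared. The modes above 2,500 cm-1 are the stretches of the bonds to hydrogen; in the second reaction the hydrogen whose bond breaks has no such stretch at the saddle point, and that stretch's zero-point energy comes off the barrier; the modes above 2,500 cm-1 put 5.1 kcal/mol between the two zero-point steps, and all other modes together close 1.6 kcal/mol of that gap again.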